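`COC(=O)O[C:4]1=[CH:3][C@H:9](c2ccccc2)[N:8]=[N:2][CH2:5]1>>COC(=O)O[C:4](/[CH:3]=[CH:9]/c1ccccc1)=[CH2:5].[N:8]#[N:2]`

`O=C[C:4]1=[CH:3][C@H:9](c2ccccc2)[N:8]=[N:2][CH2:5]1>>O=C[C:4](/[CH:3]=[CH:9]/c1ccccc1)=[CH2:5].[N:8]#[N:2]`

As drawn, from left to right, either reaction is a retro-Diels-Alder loss of dinitrogen from a 3,6-dihydropyridazine to a diene.

The methoxycarbonyloxy member and the formyl member share one skeleton: a six-membered ring holding two adjacent nitrogen atoms joined by a double bond. Going round the ring, N2 is bonded to the methylene carbon C5, C5 to C4, C4 by a double bond to C3, C3 to C9, and C9 back to N8. C9 is a stereocentre carrying a hydrogen atom and a phenyl group. In both members the C9-N8 and C5-N2 bonds break, and no bond forms between atoms that were unbonded. As drawn, C3-C4 drops to a single bond, C4-C5 rises to a double bond, C9-C3 rises to a double bond, and N2-N8 becomes the triple bond of dinitrogen. The one group that is changed sits on C4. In the methoxycarbonyloxy member C4 carries an oxygen atom, which leads on to a carbonyl carbon bearing a methoxy group; in the formyl member C4 carries the formyl carbon directly. C4 itself neither gains nor loses a bond to any atom; it is the ring atom next to C5, which loses its bond to N2, and it stands two bonds from C9, which loses its bond to N8. The products are dinitrogen and an open-chain diene with C5 as its methylene end, the changed group on C4 and the phenyl group on C9, where the C9-C3 double bond is drawn trans.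

The zero of both barriers is the reactant at its lowest located minimum; all barriers here are electronic energies in the gas phase; gaps of 1.0 kcal/mol or less are left uncalled; the geometries come from B3LYP-D3(BJ)/def2-SVP for both levels.

The barriers at B3LYP-D3(BJ)/def2-SVP are 8.6 kcal/mol for the methoxycarbonyloxy member and 4.4 kcal/mol for the formyl member, a gap of 4.2 kcal/mol with the formyl member as the lower.

At ωB97M-V/def2-TZVP one finds a barrier of 11.7 kcal/mol for the methoxycarbonyloxy member and of 8.4 kcal/mol for the formyl member, a gap of 3.3 kcal/mol with the formyl member as the lower.

The barriers move by +3.1 kcal/mol for the methoxycarbonyloxy member and by +4.0 kcal/mol for the formyl member between B3LYP-D3(BJ)/def2-SVP and ωB97M-V/def2-TZVP; with its sign, as the formyl member's barrier less the methoxycarbonyloxy member's, the gap reads -4.2 kcal/mol and then -3.3 kcal/mol: a move of 0.9 kcal/mol.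

Taking the counted pairs of the class together, 315 pairs of 253 reactions, a gap moves by 0.4 kcal/mol in the median where a barrier moves by 3.4 kcal/mol (sizes alone), and by 0.8 kcal/mol or less in eight pairs of ten; of the 144 pairs whose gap is called at B3LYP-D3(BJ)/def2-SVP, the order at ωB97M-V/def2-TZVP is the same in 120, the reverse in none and too close to call in 24; this pair is among those counted.

As for a further pair of this class, the estimate of the gap at ωB97M-V/def2-TZVP is the gap at B3LYP-D3(BJ)/def2-SVP, to within 0.8 kcal/mol in eight cases of ten; the barriers themselves move at least twice as far: 3.4 kcal/mol in the median against 0.4 kcal/mol; what is counted is what the change of level does to a pair's gap, not the error of either level.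

With 0.9 kcal/mol, the move of this pair's gap lies beyond the allowance of 0.8 kcal/mol; the pair's order holds: the formyl member has the lower barrier at B3LYP-D3(BJ)/def2-SVP and at ωB97M-V/def2-TZVP.

How often such an estimate holds was counted on some computed cases of the class; for further cases it may hold less often.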